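`Fc1cc(F)cc([N+:2]([BH3-:9])=[CH2:1])c1`

The bond to make is H9-C1 and the bond to break is B9-H9, as this drawing has them: `Fc1cc(F)cc([N+:2]([BH3-:9])=[CH2:1])c1>>Fc1cc(F)cc([N:2]([BH2:9])[CH3:1])c1`. As drawn, from left to right, this step is a hydride shift from boron to carbon in the Lewis adduct of a borane and an imine. The step starts from the Lewis adduct of the borane and the imine, and the B-N bond stays; the saddle point and the path are computed here for that adduct alone, in the gas phase.

The reactant, `[BH3-:9][N+:2](=[CH2:1])c1cc(F)cc(F)c1`, is one molecule built round the nitrogen N2. N2 has three partners: the methylene carbon C1, through a double bond; the boron B9, through a single bond; and a benzene ring, through a single bond. That ring carries two fluorines, each meta to the ring carbon bonded to N2. N2 bears the formal positive charge and B9 the formal negative charge. B9 holds three hydrogens, H9 among them, and C1 holds two. B9 and C1 are both bonded to N2, and no bond joins them directly. In the product, `[BH2:9][N:2]([CH3:1])c1cc(F)cc(F)c1`, no atom bears a formal charge. H9 passes from B9 to C1, and C1 is now a methyl carbon with three hydrogens. B9 is left with two hydrogens and three bonds in all. C1-N2 drops to a single bond.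

The structures are the gas-phase ones throughout, and a solvent model is laid on them in single-point calculations; the barriers told here are electronic energies, all at B3LYP-D3(BJ)/def2-SVP; barriers are heights above the reactant at its lowest located minimum. For this step a barrier of 25.6 kcal/mol in the gas phase stands beside one of 27.2 kcal/mol in a conductor-like polarizable continuum model of toluene; the shift with the change of medium is +1.6 kcal/mol. In the class as counted, 108 steps, this change of medium moves the barrier by +1.4 kcal/mol in the median; +1.0 kcal/mol to +1.8 kcal/mol covers eight of ten steps; this step belongs to those counted and lies within that span. When a further step of the class is taken up, add 1.4 kcal/mol to its barrier in the gas phase to estimate the one in the conductor-like model of toluene, plus or minus 0.4 kcal/mol (so far does the span reach from its median); the margin is as wide as the shift scatters in the class and says nothing of a model's accuracy. With this step's own numbers the rule reads 25.6 kcal/mol plus 1.4 kcal/mol, or 27.0 kcal/mol; computed in the conductor-like model of toluene, the barrier is 27.2 kcal/mol; the gap, 0.2 kcal/mol, lies inside the margin; had nothing been added, 1.6 kcal/mol would lie between the two.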